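`C[C:3](=[CH2:4])[C-:7](c1ccccc1Cl)[N+:2](C)=[CH2:9]`

C7 carries the formal negative charge and an ortho-chlorophenyl group, and it is bonded to both N2 and C3. N2 carries the formal positive charge and a methyl group, and it is double-bonded to the methylene end C9. C3 carries a methyl group and is double-bonded to the methylene end C4. The two methylene ends are the termini of the chain C4, C3, C7, N2, C9.

What becomes of this chain? The step is drawn as `C[C:3](=[CH2:4])[C-:7](c1ccccc1Cl)[N+:2](C)=[CH2:9]>>C[C:3]1=[C:7](c2ccccc2Cl)[N:2](C)[CH2:9][CH2:4]1`. C9-C4 forms. N2-C9 drops to a single bond and C3-C4 drops to a single bond, while C7-C3 rises to a double bond. The product holds a five-membered ring with one nitrogen, and both formal charges are gone. As drawn, from left to right, this step is a 1,5-electrocyclisation of a C-vinyl azomethine ylide.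

How high is the climb to the saddle point, and which number is meant by "the barrier"? One saddle point can be quoted in several kinds of energy, and each value is correct for its own kind. The level is ωB97M-V/def2-TZVP//B3LYP-D3(BJ)/def2-SVP in the gas phase, the energies are given in electronic energy and a barrier is counted from the reactant at its lowest located minimum, unless something else is named. On this footing, the ring closure faces a 9.9 kcal/mol barrier at ωB97M-V/def2-TZVP//B3LYP-D3(BJ)/def2-SVP in the gas phase, in electronic energy, above the reactant at its lowest located minimum.

What happens once zero-point energy is included? The ring closure then shows a 9.6 kcal/mol barrier at ωB97M-V/def2-TZVP//B3LYP-D3(BJ)/def2-SVP in the gas phase, in electronic energy with zero-point energy, above the reactant at its lowest located minimum.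

And the enthalpy? The enthalpy of activation is the difference in enthalpy between the saddle point and the reactant, with the zero-point energy, the thermal energy and the pressure-volume term included at both points. For this step, the calculation arrives at a 9.3 kcal/mol barrier at ωB97M-V/def2-TZVP//B3LYP-D3(BJ)/def2-SVP in the gas phase, in enthalpy, above the reactant at its lowest located minimum.

Where does the free energy place the step? With every vibration treated as harmonic, the ring closure has a 9.7 kcal/mol barrier at ωB97M-V/def2-TZVP//B3LYP-D3(BJ)/def2-SVP in the gas phase, in free energy (harmonic, 1 atm), above the reactant at its lowest located minimum.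

What does the treatment of the low modes do? With these modes handled after Grimme, the ring closure has a 9.8 kcal/mol barrier at ωB97M-V/def2-TZVP//B3LYP-D3(BJ)/def2-SVP in the gas phase, in free energy (low modes after Grimme, 1 atm), above the reactant at its lowest located minimum.

The standard state is the remaining question. On the molar scale, the harmonic treatment brings a 9.7 kcal/mol barrier at ωB97M-V/def2-TZVP//B3LYP-D3(BJ)/def2-SVP in the gas phase, in free energy (harmonic, 1 M), above the reactant at its lowest located minimum. On the same scale, the treatment after Grimme brings a 9.8 kcal/mol barrier at ωB97M-V/def2-TZVP//B3LYP-D3(BJ)/def2-SVP in the gas phase, in free energy (low modes after Grimme, 1 M), above the reactant at its lowest located minimum.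

Where does the step lead? The ring closure has a reaction energy of -44.2 kcal/mol at B3LYP-D3(BJ)/def2-SVP in the gas phase, in electronic energy, between the minima at the two ends of the path. It also has a reaction energy of -50.3 kcal/mol at ωB97M-V/def2-TZVP//B3LYP-D3(BJ)/def2-SVP in the gas phase, in electronic energy, between the minima at the two ends of the path.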